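`C[Si](C)(C)[C-:2]([CH:5]=[CH2:8])[N+:1](C)=[CH2:6]>>C[Si](C)(C)[C:2]1=[CH:5][CH2:8][CH2:6][N:1]1C`

`COc1ccc([C-:2]([CH:5]=[CH2:8])[N+:1](C)=[CH2:6])cc1>>COc1ccc([C:2]2=[CH:5][CH2:8][CH2:6][N:1]2C)cc1`

Each of the two reactions drawn here, read from left to right, is a 1,5-electrocyclisation of a C-vinyl azomethine ylide.

The one swap between the two: C2 carries a trimethylsilyl group in the trimethylsilyl member, bound through silicon, and a 4-methoxyphenyl group in the 4-methoxyphenyl member, bound through a ring carbon. Everything else in the drawings is shared. Each starting molecule is an open chain running C6, N1, C2, C5, C8. N1 bears a methyl group and the formal plus charge, and it is double-bonded to the methylene end C6. C2 bears the formal minus charge and is bonded to N1 and C5 as well as to the varied group. C5 and C8 make up the vinyl group, with C8 as its methylene end.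

In both reactions C6-C8 forms and joins the two ends of the chain. C2-C5 rises to a double bond, while N1-C6 and C5-C8 each drop to a single bond. Both formal charges are gone in the drawn products. The varied group stands on C2, one atom away from each end of C6-C8: through C5 on one side and through N1 on the other.

Each product is a dihydropyrrole, a five-membered ring of one nitrogen and four carbons holding one double bond.

Every barrier below is an electronic energy in the gas phase; the two barriers have the same kind of zero: the reactant at its lowest located minimum; no structure is optimised anew for either level: the geometries are those of B3LYP-D3(BJ)/def2-SVP; two barriers that lie 1.0 kcal/mol or less apart count as too close to call.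

The barriers at B3LYP/def2-SVP are 9.2 kcal/mol for the trimethylsilyl member and 10.5 kcal/mol for the 4-methoxyphenyl member, a gap of 1.3 kcal/mol with the trimethylsilyl member as the lower.

At B3LYP-D3(BJ)/def2-SVP, the trimethylsilyl member has a barrier of 9.2 kcal/mol and the 4-methoxyphenyl member one of 10.5 kcal/mol; between the two lies a gap of 1.3 kcal/mol, the trimethylsilyl member being the lower.

With the change of level the trimethylsilyl member's barrier moves by 0.0 kcal/mol and the 4-methoxyphenyl member's by 0.0 kcal/mol; the gap, the 4-methoxyphenyl member's barrier less the trimethylsilyl member's, stays at +1.3 kcal/mol: unchanged to the tenth.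

With 123 pairs of 79 reactions of this class counted, a single barrier moves by a median of 0.2 kcal/mol, the gap of a pair by a median of 0.1 kcal/mol, signs left aside; eight of ten gaps stay within 0.6 kcal/mol; among the 65 pairs with a called gap at B3LYP/def2-SVP the order is the same at B3LYP-D3(BJ)/def2-SVP for 59, the other way round for none and too close to call for 6; this pair is among those counted.

For a further pair of this class, the gap at B3LYP-D3(BJ)/def2-SVP is usually found within 0.6 kcal/mol of the gap at B3LYP/def2-SVP; a single barrier is another matter: its median move, 0.2 kcal/mol, is at least twice the gap's, 0.1 kcal/mol; these numbers leave aside how near either level comes to the truth.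

With 0.0 kcal/mol, the move of this pair's gap lies within the allowance of 0.6 kcal/mol; the pair's order holds: the trimethylsilyl member has the lower barrier at B3LYP/def2-SVP and at B3LYP-D3(BJ)/def2-SVP.

How often such an estimate holds was counted on some computed cases of the class; for further cases it may hold less often.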